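`Clc1ccc([C:6]#[N+:1][S-:4])cc1.c1csc([C:8]#[CH:5])c1`

Study notes on this step, mainly for later me. Two bonds have to be made, C6-C5 and S4-C8, and none is drawn as breaking: `Clc1ccc([C:6]#[N+:1][S-:4])cc1.c1csc([C:8]#[CH:5])c1>>Clc1ccc(-[c:6]2[n:1][s:4][c:8](-c3cccs3)[cH:5]2)cc1`. The left side holds two molecules and the right side holds one. As drawn, from left to right, this step is a 1,3-dipolar cycloaddition of a nitrile sulfide to an alkyne.

Reading the left side: the chlorophenyl ring is attached to C6, and C6 is triple-bonded to N1. N1 carries the formal positive charge, and S4, bonded to N1, carries the formal negative one. In the chain of C6, N1 and S4, the two ends are C6 and S4. In the alkyne, C5 is the terminal carbon, the one with the hydrogen, and C8 carries the thiophene ring. C5 and C8 are triple-bonded as drawn. So C6 and S4 belong to the nitrile sulfide, C5 and C8 to the alkyne.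

The right side has a new five-membered ring. Walking round it: C6 is bonded to N1, N1 to S4, S4 to C8, C8 to C5, and C5 back to C6. So the chlorophenyl ring stays on C6, next to N1, the thiophene ring stays on C8, next to S4, and the hydrogen stays on C5. The pairs C6 and N1, C5 and C8 remain bonded, now as ring bonds.

Bookkeeping for what comes next: barriers are counted from the complex of the two partners; unless something else is named they are given in electronic energy, in the gas phase, at B3LYP-D3(BJ)/def2-SVP. Also, charges are IAO charges and bond orders are Wiberg bond orders in the IAO basis.

Where on the path does the transition state lie? The transition state comes at 20% of the stretch of the path in which the bonds change. Judged by how far the bond changes have come, the transition state is early. The path runs in one stage.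

How high is the climb from the complex of the two partners to that transition state? The calculation finds a barrier in electronic energy above the complex of the two partners at B3LYP-D3(BJ)/def2-SVP in the gas phase that comes to 18.0 kcal/mol, and right beside it stands a barrier in electronic energy above the complex of the two partners at ωB97M-V/def2-TZVP//B3LYP-D3(BJ)/def2-SVP in the gas phase that comes to 20.1 kcal/mol.

Now look at the pairs C6 and C5, S4 and C8, at the transition state. 20% into the stretch of the path in which the bonds change, the electronic energy at B3LYP-D3(BJ)/def2-SVP in the gas phase stands at 18.0 kcal/mol above the complex of the two partners; C6-C5 is 2.26 Å long (bond order 0.24), S4-C8 is 2.89 Å long (0.17).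

Down the far side of the barrier, what lengths and bond orders do C6-C5 and S4-C8 have? 76% into that stretch the energy stands at -32.1 kcal/mol; C6-C5 is 1.51 Å long (bond order 1.11), S4-C8 is 2.25 Å long (0.84).

At 76% of that stretch the path is not yet at its end: the energy there lies 38.0 kcal/mol above the minimum at the product end of the path. The step comes with a reaction energy of -70.1 kcal/mol in electronic energy between the minima at the two ends of the path at B3LYP-D3(BJ)/def2-SVP in the gas phase. B3LYP-D3(BJ)/def2-SVP puts this step's reaction energy too high: on the same geometries ωB97M-V/def2-TZVP gives -78.8 kcal/mol.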